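Which bonds change in the step `CN(C[C:9]#[CH:8])C(=O)C1=C2C(=C(c3ccccc3)C1=O)c1cccc3cccc2c13.Fc1ccc(C[N:3]=[N+:6]=[N-:4])cc1>>CN(C[c:9]1[cH:8][n:3](Cc2ccc(F)cc2)[n:6][n:4]1)C(=O)C1=C2C(=C(c3ccccc3)C1=O)c1cccc3cccc2c13`, what does its transition state look like, and how high is its barrier?

C8-N3 and C9-N4 have to form, and no drawn bond breaks. In the substrate, C8 bears the terminal hydrogen, while C9 bears the methylene group that links it to the amide nitrogen. That nitrogen also bears a methyl group, and the amide carbonyl is joined to a ring carbon of a fused polycyclic ketone. The atoms of that part carry no label, and no bond there forms or breaks. In the fluorobenzyl azide, N3 bears the fluorobenzyl methylene, N6 is the central nitrogen with the formal positive charge, and N4 is the terminal nitrogen with the formal negative charge. The new bonds pair C8, the carbon with the hydrogen, with N3, and they pair C9 with N4. In the product, C8-C9, N3-N6 and N6-N4 are bonds of the triazole ring. The reaction is a cycloaddition of an azide to a terminal alkyne that gives the 1,4-triazole. The origin of geometries and energies is a neural network potential named OrbMol v2. The potential mimics ωB97M-V with def2-TZVPD. A small network trained on related steps at the potential's target DFT level corrected geometries and energies alike.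

How close are the two pairs of atoms at the saddle point? The optimised structure has 2.10 Å for C8-N3 and 2.13 Å for C9-N4 at the saddle point. Against these stand a C8-N3 distance of 1.35 Å in the path's last minimum and a C9-N4 distance of 1.36 Å at the product end.

Here the charges and the Wiberg bond orders are those of GFN2-xTB. How much bond do the two new contacts carry at the saddle point? The structure shows a C8-N3 bond order of 0.29 in the transition structure and a C9-N4 bond order of 0.28. And what of the bonds that remain in the ring? At the same saddle point, the alkyne and the azide show a C8-C9 bond order of 2.56, an N3-N6 bond order of 1.45 and an N6-N4 bond order of 2.09.

Which partner gives charge to the other? The substrate has given up electron density at the saddle point, and the fluorobenzyl azide has taken up electron density at the transition state.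

How high is the climb to this structure? The measure is gas-phase electronic energy, from the complex of the two partners. The calculation finds a barrier that comes to 25.1 kcal/mol. A single arrangement and conformer of the partners was followed, and a lower one may exist.

Where does the step end in energy? It closes with an energy of reaction of -71.0 kcal/mol from one end of the path to the other.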